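What does the step `COC(=O)[C:2](=[CH2:1])[CH2:6][S:5][C:8]#[N:9]>>COC(=O)[C:2]([CH2:1][N:9]=[C:8]=[S:5])=[CH2:6]` do bond by bond, and how high is its barrier?

The ester group sits on C2. C2 carries the methylene end C1 through a double bond and the methylene carbon C6 through a single bond. C6 bears the sulfur S5, and S5 bears the cyano group, made up of C8 and N9. Comparing the two sides of the drawing, N9-C1 forms and S5-C6 breaks. C2-C1 drops to a single bond, C6-C2 rises to a double bond, C8-N9 drops from a triple to a double bond, and C8-S5 gains double-bond character.

The step drawn here, read from left to right, is a [3,3]-sigmatropic rearrangement of an allylic cyanate or thiocyanate to an isocyanate or isothiocyanate.

From the structures one would expect the six reacting atoms to pass through a cyclic array, with a single transition state and no intermediate. The forecaster reasoned that the product would lie well below the reactant; it concluded that the transition state would be early. The forecaster judged the S5-C6 bond weak and long from the outset; it expected S5-C6 to change before N9-C1. The forecaster reasoned from the cyclic array and the weak bonds to a figure for the barrier.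

Now the path itself, for which two conventions apply. What follows is electronic energy at B3LYP-D3(BJ)/def2-SVP in the gas phase wherever nothing else is named, with each barrier counted from the minimum at the reactant end of the path. Charges are IAO charges and bond orders are Wiberg bond orders in the IAO basis.

The two bonds to watch on the climb are N9-C1 and S5-C6. 24% into the stretch of the path in which the bonds change, the electronic energy at B3LYP-D3(BJ)/def2-SVP in the gas phase stands at 14.7 kcal/mol above the minimum at the reactant end of the path; N9-C1 is 2.40 Å long (bond order 0.12), S5-C6 is 2.25 Å long (0.65).

Where does the transition state lie? The transition state comes at 45% of the stretch of the path in which the bonds change. On its position, the blind forecast that the transition state would be early does not hold: the two forming and breaking bonds have made 47% of their change in bond order at the transition state, on average: by that measure (under 40% early, over 60% late) it is central; where it lies on the way, in per cent of the stretch, is another measure. At the saddle point itself, at the transition state, N9-C1 is less advanced than S5-C6.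

Do N9-C1 and S5-C6 change together or one after the other? The blind forecast that S5-C6 would change before N9-C1 along the path has the numbers leaning for it: they put S5-C6 ahead, though not by enough on every measure for a firm call. Along the stretch, S5-C6 reaches half of its change at 38% of the stretch of the path in which the bonds change, and N9-C1 reaches half of its change at 54% of that stretch. The blind forecast that the path would run in one stage holds: along the path the bonds change in one stage.

How high is the barrier? The climb comes out as a barrier of 26.9 kcal/mol in electronic energy above the minimum at the reactant end of the path at ωB97M-V/def2-TZVP//B3LYP-D3(BJ)/def2-SVP in the gas phase. The level of the geometry has a barrier of 19.0 kcal/mol in electronic energy above the minimum at the reactant end of the path at B3LYP-D3(BJ)/def2-SVP in the gas phase. The blind forecast of 24.0 kcal/mol for the barrier in electronic energy above the minimum at the reactant end of the path at B3LYP-D3(BJ)/def2-SVP in the gas phase lies 5.0 kcal/mol over the calculated value.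

The far side of the saddle point again turns on N9-C1 and S5-C6. 97% into the stretch of the path in which the bonds change, the electronic energy at B3LYP-D3(BJ)/def2-SVP in the gas phase stands at 0.3 kcal/mol above the minimum at the reactant end of the path; N9-C1 is 1.50 Å long (bond order 0.91), S5-C6 is 3.08 Å long (0.03). The point at 97% of that stretch is not the path's end: its energy stands 11.7 kcal/mol above the minimum at the product end of the path. Overall the calculation gives a reaction energy in electronic energy between the minima at the two ends of the path at B3LYP-D3(BJ)/def2-SVP in the gas phase that comes to -11.4 kcal/mol. For steps of this kind the more reliable ωB97M-V/def2-TZVP puts the reaction energy about 6 kcal/mol higher than B3LYP-D3(BJ)/def2-SVP does, which would make it about -5 kcal/mol for this step.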